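What do the drawings settle, and what do they leave open? The cyanomethyl member is drawn as `[CH:8]#[N+:1][CH2-:4].N#CC[CH:9]=[CH2:2]>>N#CC[C@@H:9]1[CH2:4][N:1]=[CH:8][CH2:2]1`, and the methoxycarbonyloxy member as `[CH:8]#[N+:1][CH2-:4].COC(=O)O[CH:9]=[CH2:2]>>COC(=O)O[C@H:9]1[CH2:4][N:1]=[CH:8][CH2:2]1`. Both start from the same dipole, with C4 at its methylene end and C8 at its other end. In both, C8-C2 forms and C4-C9 forms, C2-C9 drops to a single bond, N1-C8 drops from a triple to a double bond, and a five-membered ring closes through C4, N1, C8, C2 and C9. C2 is the terminal alkene carbon and carries no group. The one change sits on C9, an atom that gains a bond. In the cyanomethyl member, a methylene stands between C9 and the cyano group. In the other member, an oxygen sits directly on C9 and bears the methoxycarbonyl group. The drawings alone cannot say what this change does to the barrier.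

The forecaster pictured C4 as the carbanion-like end of a nucleophilic dipole. It reasoned that the cyano group could not conjugate with the double bond across the methylene. It expected that group to lower the accepting orbital of the alkene slightly through an inductive pull. The forecaster argued that the oxygen on C9 would still donate into the double bond and would push electron density onto C9, though this last premise is probably mistaken, since such donation enriches the far carbon, C2. It reasoned that this donation would weaken the main orbital interaction and, on that premise, would work against the new bond at C9. The forecaster concluded that the cyanomethyl member would have the lower barrier, and it guessed a size for the gap.

Here the level is ωB97M-V/def2-TZVP//B3LYP-D3(BJ)/def2-SVP in the gas phase, energies are told in electronic energy and a barrier is measured from the separated molecules, save where something else is named. The order of the two members comes first: the blind forecast that the cyanomethyl member would have the lower barrier holds: the barrier in electronic energy above the separated molecules at ωB97M-V/def2-TZVP//B3LYP-D3(BJ)/def2-SVP in the gas phase for the cyanomethyl member, 5.9 kcal/mol, is lower than that for the methoxycarbonyloxy member, 7.4 kcal/mol. The blind forecast of 3.0 kcal/mol for the gap by which the cyanomethyl member would lie below the other, both barriers taken in electronic energy above the separated molecules at ωB97M-V/def2-TZVP//B3LYP-D3(BJ)/def2-SVP in the gas phase, came out 1.5 kcal/mol too large, which counts as a hit. Going from the cyanomethyl member to the methoxycarbonyloxy member, the barrier in electronic energy above the separated molecules at ωB97M-V/def2-TZVP//B3LYP-D3(BJ)/def2-SVP in the gas phase of the methoxycarbonyloxy member lies 1.5 kcal/mol above that of the cyanomethyl member.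

A barrier is one number, and each saddle point has two forming bonds to examine. The bond orders are of Wiberg's kind, in the IAO basis, at B3LYP-D3(BJ)/def2-SVP. The change sits on C9, so the question starts with C4-C9: how does it stand against C8-C2 in each member? C8-C2 and C4-C9 are about equally far along at the transition state of the cyanomethyl member, and C8-C2 and C4-C9 are about equally far along at the transition state of the methoxycarbonyloxy member. Where on the path does the saddle point lie? The transition state is early in both members. Does anything separate the members once their bond changes are set side by side? The two members are about the same in the mean share of their change in bond order that the two forming bonds have made, the share of its change in bond order that C8-C2 has made, the share of its change in bond order that C4-C9 has made and the synchronicity, all at the transition state.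

Where does each member end up? The reaction energy in electronic energy between the separate, relaxed molecules of the two sides at ωB97M-V/def2-TZVP//B3LYP-D3(BJ)/def2-SVP in the gas phase for the cyanomethyl member, -76.9 kcal/mol, is higher than that for the methoxycarbonyloxy member, -78.2 kcal/mol. One check is left: does the comparison of the barriers hang on the method used for the energies? The barrier in electronic energy above the separated molecules at B3LYP-D3(BJ)/def2-SVP in the gas phase for the cyanomethyl member, 3.2 kcal/mol, is lower than that for the methoxycarbonyloxy member, 4.8 kcal/mol.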